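In the nitrile imine `C[C:10]#[N+:6][N-:7][C:3](=[C:2](C)[CH3:4])c1ccccc1Cl`, the nitrile carbon C10 carries a methyl group and is drawn with a triple bond to N6, which holds the formal positive charge. N7 holds the formal negative charge and is joined to the vinyl carbon C3. C3 bears an ortho-chlorophenyl group and a double bond to C2, and C2 bears two methyl groups, one of which is C4 with its hydrogen H4. The reaction, with its reacting atoms labelled, is drawn as `C[C:10]#[N+:6][N-:7][C:3](c1ccccc1Cl)=[C:2](C)[CH3:4]>>C/[CH:10]=[N:6]/[N:7]=[C:3](/c1ccccc1Cl)[C:2](C)=[CH2:4]`. The step drawn here, read from left to right, is a [1,6] shift of hydrogen from a methyl group, cis to the dipole on the far carbon of the vinyl group, to the nitrile carbon of an N-vinyl nitrile imine, giving an azine. This shift is one of two rival steps of this nitrile imine, and this calculation does not show it to beat the other, ring closure to a 4H-pyrazole. The two reacting carbons, C4 and C10, are linked through the chain of C2, C3, N7 and N6. The H4-C4 bond breaks and the H4-C10 bond forms. In the azine `[CH2:4]=[C:2](C)/[C:3](=[N:7]\[N:6]=[CH:10]\C)c1ccccc1Cl`, C10 bears the former H4 beside its methyl group, and N6-C10, triple in the reactant, is drawn double. C3-N7 rises to a double bond, C2-C3 drops to a single bond, and C4-C2 rises to a double bond, which makes C4 a methylene end. N6 and N7 carry no formal charge in the azine, and the N6-N7 bond stands between the two carbon-nitrogen double bonds. The geometries come from B3LYP-D3(BJ)/def2-SVP; the barriers, electronic energies in the gas phase, count from the reactant at its lowest located minimum. 24.1 kcal/mol at B3LYP-D3(BJ)/def2-SVP, 25.3 kcal/mol at B3LYP-D3(BJ)/def2-TZVP: this step's barrier moves by +1.2 kcal/mol between the two. Its class, 99 steps computed alike, has a median of +0.5 kcal/mol for that change, with eight of ten from +0.3 kcal/mol to +1.0 kcal/mol: this step lies over the upper end of that span. Little comes from the class's median move, +0.5 kcal/mol, so look to the allowance; for a next step of this class computed alike, add the class's median to its barrier at B3LYP-D3(BJ)/def2-SVP and allow 0.5 kcal/mol either way for the barrier at B3LYP-D3(BJ)/def2-TZVP: no fewer than eight of ten counted steps lay within the allowance. Before anything is added, this step's two barriers stand 1.2 kcal/mol apart; once the median is added the distance is 0.7 kcal/mol (the sum: 24.6 kcal/mol): outside the allowance. This step belongs to the 99 steps counted.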